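The five-membered ring of `N#C[c:2]1[cH:4][cH:5]o[cH:6]1` holds one oxygen and four carbons. C5 and C6 are the two ring carbons bonded to that oxygen. C2, next to C6, bears the cyano group, and C4, next to C5, bears only hydrogen. In the second molecule, `[CH2:7]=[C:9](C)[N+](=O)[O-]`, C9 carries both a methyl group and a nitro group, while C7 is a plain methylene end.

Which bonds must change to reach `C[C@@:9]1([N+](=O)[O-])[CH2:7][C@H:6]2O[C@@H:5]1[CH:4]=[C:2]2C#N`? C5-C9 forms and C6-C7 forms. C5-C4 drops to a single bond, C2-C6 drops to a single bond and C9-C7 drops to a single bond, while C4-C2 rises to a double bond. The cyano group thus ends up on the one carbon-carbon double bond that remains, and the oxygen bridges C5 and C6 in the bicyclic product.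

What shape does the saddle point take? The reacting atoms form a ring of six atoms there, and the approach is endo. The saddle point and the minima on both sides were optimised at B3LYP-D3(BJ)/def2-SVP in the gas phase; every other level named below is a single point on those structures.

How high is the barrier, and how does the number differ from one level to another? As a convention, energies are given in electronic energy at B3LYP-D3(BJ)/def2-SVP in the gas phase, unless something else is named, and a barrier is counted from the separated molecules. For this cycloaddition, with the saddle point and the minima on both sides kept as optimised at B3LYP-D3(BJ)/def2-SVP, the barrier in electronic energy above the separated molecules in the gas phase comes to 13.7 kcal/mol at B3LYP-D3(BJ)/def2-SVP, 23.0 kcal/mol at B3LYP/def2-SVP, 10.6 kcal/mol at PBE0-D3(BJ)/def2-SVP, 14.0 kcal/mol at PBE0-D3(BJ)/def2-TZVP, 18.4 kcal/mol at ωB97X-D/6-311+G(d,p) and 21.1 kcal/mol at ωB97X-D/def2-TZVP.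

What does the step give back once both bonds are closed? The geometry's own level yields a reaction energy in electronic energy between the separate, relaxed molecules of the two sides at B3LYP-D3(BJ)/def2-SVP in the gas phase that comes to -11.5 kcal/mol. Next stands a reaction energy in electronic energy between the separate, relaxed molecules of the two sides at B3LYP/def2-SVP//B3LYP-D3(BJ)/def2-SVP in the gas phase that comes to -2.6 kcal/mol. The following two levels return a reaction energy in electronic energy between the separate, relaxed molecules of the two sides at PBE0-D3(BJ)/def2-SVP//B3LYP-D3(BJ)/def2-SVP in the gas phase that comes to -20.3 kcal/mol and a reaction energy in electronic energy between the separate, relaxed molecules of the two sides at PBE0-D3(BJ)/def2-TZVP//B3LYP-D3(BJ)/def2-SVP in the gas phase that comes to -16.4 kcal/mol. The remaining two levels return a reaction energy in electronic energy between the separate, relaxed molecules of the two sides at ωB97X-D/6-311+G(d,p)//B3LYP-D3(BJ)/def2-SVP in the gas phase that comes to -15.8 kcal/mol and a reaction energy in electronic energy between the separate, relaxed molecules of the two sides at ωB97X-D/def2-TZVP//B3LYP-D3(BJ)/def2-SVP in the gas phase that comes to -12.6 kcal/mol.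

How far does each barrier stand from that of the geometry's own level? Set against B3LYP-D3(BJ)/def2-SVP, B3LYP/def2-SVP//B3LYP-D3(BJ)/def2-SVP raises the barrier, counted from the separated molecules, by 9.4 kcal/mol, both in electronic energy in the gas phase. Set against B3LYP-D3(BJ)/def2-SVP, PBE0-D3(BJ)/def2-SVP//B3LYP-D3(BJ)/def2-SVP lowers the barrier, counted from the separated molecules, by 3.1 kcal/mol, both in electronic energy in the gas phase. Set against B3LYP-D3(BJ)/def2-SVP, PBE0-D3(BJ)/def2-TZVP//B3LYP-D3(BJ)/def2-SVP moves the barrier, counted from the separated molecules, by 0.4 kcal/mol, which counts as about the same, both in electronic energy in the gas phase. Set against B3LYP-D3(BJ)/def2-SVP, ωB97X-D/6-311+G(d,p)//B3LYP-D3(BJ)/def2-SVP raises the barrier, counted from the separated molecules, by 4.8 kcal/mol, both in electronic energy in the gas phase. Set against B3LYP-D3(BJ)/def2-SVP, ωB97X-D/def2-TZVP//B3LYP-D3(BJ)/def2-SVP raises the barrier, counted from the separated molecules, by 7.5 kcal/mol, both in electronic energy in the gas phase.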